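Start with what the forecaster could see, and what not. It had the two structures, `CC(=O)N(N)C(N)=O` and `CC(=O)O/C(N)=N/N`, the list of bonds that change, and the method to be used. It had no length, no energy and no bond order from any calculation.

What do the drawings tell you? Look at the labelled reaction, `C[C:7](=O)[N:3](N)[C:9](N)=[O:6]>>C[C:7](=O)[O:6]/[C:9](N)=[N:3]/N`. The acetyl carbon C7 sits on N3 at the start and on O6 at the end. The bond N3-C7 breaks and the bond C7-O6 forms. N3 and O6 are both attached to C9, so the reacting atoms C7, N3, C9 and O6 make a ring of four atoms. In the drawings N3-C9 rises to a double bond and C9-O6 drops to a single bond. No hydrogen changes its place.

How did the forecaster get from there to a barrier? The forecaster reasoned that a ring of four atoms would force distorted angles at C7 and at C9. It reasoned that the lone pair of N3 is shared with two carbonyl groups, so that the bond to be broken should be a stabilised one. The forecaster judged O6 to be a weak nucleophile. It thought that the product should lie above the reactant. On all this the forecaster expected a costly step.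

And the look of the transition state? The forecaster argued that a climb to a product of this kind should give a late transition state. It expected the new bond to oxygen to be rather short by then, and it expected the bond to nitrogen to be stretched already.

Now to what the calculation gives, geometry first. At the saddle point you find lengths of 1.76 Å for C7-O6 and 1.93 Å for N3-C7 at the transition state. For comparison, the calculation has N3-C7 measuring 1.41 Å at the reactant end of the path and C7-O6 measuring 1.39 Å at the product end of the path. As for the course of the path, the path has a single stage.

How far have the bonds changed at that point? A word on definitions: the bond orders are of Wiberg's kind, in the IAO basis and the charges are IAO charges, at B3LYP-D3(BJ)/def2-SVP. The calculation gives a C7-O6 bond order of 0.48 at the transition state and an N3-C7 bond order of 0.40. The two bonds inside the urea part show an N3-C9 bond order of 1.41 and a C9-O6 bond order of 1.25. In terms of progress, C7-O6 has covered 49% of the way to its product bond order, and N3-C7 has covered 64% of the way to its product bond order. You can also note that on average the two forming and breaking bonds stand at 56% of their change in bond order, and the calculation gives a synchronicity of 0.86 at the transition state.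

Where does the charge sit? On the migrating carbon the calculation gives a charge of 0.43 e on C7 at the reactant end of the path and a charge of 0.50 e on C7 at the transition state. The nitrogen carries a charge of -0.12 e on N3 at the reactant end of the path and a charge of -0.30 e on N3 at the transition state.

Now the energies, and a convention before them: energies are given in electronic energy at ωB97M-V/def2-TZVP//B3LYP-D3(BJ)/def2-SVP in the gas phase, unless something else is named, and a barrier is counted from the minimum at the reactant end of the path. The calculation gives a 42.9 kcal/mol barrier in electronic energy above the minimum at the reactant end of the path at ωB97M-V/def2-TZVP//B3LYP-D3(BJ)/def2-SVP in the gas phase. For the step as a whole it gives a reaction energy of 25.6 kcal/mol in electronic energy between the minima at the two ends of the path at ωB97M-V/def2-TZVP//B3LYP-D3(BJ)/def2-SVP in the gas phase.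

That leaves the guesses, one by one. On the energy, the blind forecast of 39.0 kcal/mol for the barrier in electronic energy above the minimum at the reactant end of the path at ωB97M-V/def2-TZVP//B3LYP-D3(BJ)/def2-SVP in the gas phase came out 3.9 kcal/mol too low. On the new bond, the blind forecast of 1.85 Å for C7-O6 at the transition state came out 0.09 Å too long, which counts as a hit. On the bond that is given up, the forecast of 1.82 Å for N3-C7 came out 0.11 Å too short, which counts as a hit. On the place of the saddle point along the path, the blind forecast that the transition state would be late does not hold: the transition state is central.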